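On the left of `C/[N:6]=[C:7](\C1CC1)[N-:9][N+:2]#[C:1]c1ccccc1Cl>>C[n:6]1[c:7](C2CC2)[n:9][n:2][c:1]1-c1ccccc1Cl`, an ortho-chlorophenyl ring sits on C1, with its chlorine on the ring carbon next to the one that carries C1; a cyclopropyl ring sits on C7, and a methyl group on N6. As drawn, from left to right, this step is a ring closure of an N-imidoyl nitrile imine to a 4H-1,2,4-triazole.

The reactant is an open chain of five atoms, running C1, N2, N9, C7, N6. C1 is triple-bonded to N2, which carries a formal plus charge, and the neighbouring N9 carries a formal minus charge, leaving the molecule neutral overall. C7 is singly bonded to N9 and doubly bonded to N6, so the methyl-bearing N6 is the imine nitrogen at the far end of the chain. C1 and N6 are the two chain ends, and they share no bond in the reactant. The product is an isomer of the reactant. C1-N6 forms, and this closes a five-membered ring. In the product as drawn, C7-N6 drops to a single bond, N9-C7 rises to a double bond, and C1-N2 is a double bond where the reactant has a triple bond. The formal charges are gone, and the new ring is a neutral triazole in which N6 bears the methyl group and is bonded to both ring carbons.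

The geometries come from B3LYP-D3(BJ)/def2-SVP; the barriers, electronic energies in the gas phase, count from the reactant at its lowest located minimum. -0.8 kcal/mol: by so much this step's barrier moves from B3LYP-D3(BJ)/def2-SVP, 4.9 kcal/mol, to ωB97M-V/def2-TZVP, 4.1 kcal/mol. In its class, 65 steps computed alike, the same change comes to -1.1 kcal/mol in the median and to between -1.8 kcal/mol and -0.8 kcal/mol in eight of ten: this step lies at the upper edge of that span. What carries over to a next step computed alike is the barrier at B3LYP-D3(BJ)/def2-SVP plus the class's median, with an allowance of 0.7 kcal/mol, as an estimate of the barrier at ωB97M-V/def2-TZVP: among the steps counted the allowance covered eight of ten or more. This step's own barriers, 4.9 kcal/mol at B3LYP-D3(BJ)/def2-SVP and 4.1 kcal/mol at ωB97M-V/def2-TZVP, differ by 0.8 kcal/mol; the median puts the sum at 3.8 kcal/mol, a distance of 0.3 kcal/mol: within the allowance. The 65 steps counted do not include this step.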